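Look at the bonds you have to make and break in `[BH3-:9][NH3+:3].C[C:1](CC(F)F)=[O:2]>>[BH2:9][NH2:3].C[C@H:1](CC(F)F)[OH:2]`: H3-O2 and H9-C1 form, H3-N3 and B9-H9 break. Follow each hydrogen through the drawing. Where does H9 start? On B9, as one of the three hydrogens on boron in `[BH3-:9][NH3+:3]`. Where does it end? On C1, which in `C[C:1](=[O:2])CC(F)F` is the carbonyl carbon, carrying a methyl group, a chain made of a methylene and a difluoromethyl end, and a double bond to O2. Now H3. It starts on N3, as one of the three hydrogens on nitrogen, and it ends on O2. So one molecule gives up a hydrogen from each of its two heavy atoms, and the other takes one at each end of its carbonyl group.

What becomes of C1-O2? It drops to a single bond. C1 then carries four different groups: the methyl group, the chain, the former H9 and the oxygen. You can read `C[C@@H:1]([OH:2])CC(F)F` as a secondary alcohol with a stereocentre at C1, drawn as one enantiomer.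

And the other molecule? In `[BH3-:9][NH3+:3]` you see B9 and N3 joined, with a formal negative charge on B9 and a formal positive charge on N3. In `BN` the same two atoms are joined, each with two hydrogens left and neither with a formal charge. The drawing joins them by one line on both sides.

Count what you have: two bonds form and two break, all in the same step, with one saddle point between the complex of the two molecules and the products. How high is that saddle point?

No structure was relaxed in a solvent: each number there rests on single points at the gas-phase geometries and is set against the gas phase; energies are electronic, at B3LYP-D3(BJ)/def2-SVP, the barrier counted from the complex of the two partners; 0.5 kcal/mol or less counts as about the same. The calculation gives a barrier of 11.5 kcal/mol in the gas phase. In the conductor-like model acetonitrile raises the barrier by 3.9 kcal/mol and toluene raises it by 2.2 kcal/mol. In SMD acetonitrile raises the barrier by 5.5 kcal/mol and toluene raises it by 2.5 kcal/mol. For acetonitrile SMD leaves the barrier 1.6 kcal/mol above the conductor-like model's, the larger of the two gaps between the models. The two fluorines stand on the end carbon of the chain on C1, on both sides of the drawing. By charge is meant the IAO charge. The named atoms are, as drawn, the carbonyl carbon C1 and its oxygen O2, the nitrogen N3, the boron B9 and the hydrogens H3 and H9, and at them H3-O2 and H9-C1 form, H3-N3 and B9-H9 break, and C1-O2 drops to a single bond. The named atoms bear 0.15 e less charge, whatever its sign, at the transition state than at the reactant end of the path. Of every 100 steps computed alike whose named atoms bear over 0.10 e less charge, signs aside, at the transition state, acetonitrile in the conductor-like model lowers the barrier in 31, leaves it about the same in 36 and raises it in 33: this step is one of the 33 with the higher barrier; in SMD acetonitrile raises this step's barrier.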